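Look at what sits around the reacting atoms in this drawing: `CCOC(=O)/[C:3]([CH:8]=[CH2:10])=[CH:4]/[CH:1]=[CH:5]\[CH3:7]>>CCOC(=O)[C:3](=[CH:8]/[CH3:10])/[CH:4]=[CH:1]\[CH:5]=[CH2:7]`. As drawn, from left to right, this step is a [1,7]-sigmatropic hydrogen shift. What do you find at the two ends of the chain? At one end, C7 is a methyl carbon attached to C5, and H7 is one of its three hydrogens. At the other end, C10 is the methylene end of a vinyl group, attached through C8 to C3. And what does C3 carry? It bears the ethyl ester group, so the ester stands on an inner carbon of the chain, two bonds from C10. C4, C1, C5 and C8 each bear one hydrogen and no other group. The reactant is a triene on seven carbons in a row, with its double bonds at C8-C10, C4-C3 and C5-C1. Across the C5-C1 double bond, C4 and C7 stand cis as drawn. Where does H7 go? The H7-C7 bond breaks and the H7-C10 bond forms, which carries the hydrogen from one end of the chain to the other. Along the chain, C8-C10, C4-C3 and C5-C1 each drop to a single bond, while C3-C8, C1-C4 and C7-C5 each rise to a double bond. What is new in the product? C10 is now a methyl carbon, C7 is a methylene end, and the ester-bearing C3 is doubly bonded to C8. Across the new C1-C4 double bond, C3 and C5 stand cis.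

Geometries from B3LYP-D3(BJ)/def2-SVP; on them electronic energies in the gas phase, barriers from the reactant at its lowest located minimum. +1.5 kcal/mol: by so much this step's barrier moves from M06-2X/def2-TZVP, 24.3 kcal/mol, to ωB97M-V/def2-TZVP, 25.8 kcal/mol. In its class, 210 steps computed alike, the same change comes to +1.3 kcal/mol in the median and to between +0.7 kcal/mol and +1.8 kcal/mol in eight of ten: this step lies inside that span. What to allow for on a next step of this class computed alike: 0.6 kcal/mol around the barrier at M06-2X/def2-TZVP with the class's median added, as in eight of ten or more of these steps. This step's own sum, 25.6 kcal/mol, misses its barrier at ωB97M-V/def2-TZVP by 0.2 kcal/mol: within the allowance; without the median added the miss is 1.5 kcal/mol; this step is one of the 210 steps counted.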